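`C[C:3](=[N:6]/[H])/[CH:8]=C\C#N`

Let us draw it out and read the groups first. C3 carries a methyl group and a double bond to N6, and N6 carries H6 and nothing else. C3 is also joined to C8, a vinyl carbon, and the cyano group sits on the other carbon of that vinyl unit.

The step as drawn is `C[C:3](=[N:6]/[H])/[CH:8]=C\C#N>>C[C:3]#[N:6].N#CC=[CH2:8]`. Reading across the arrow, C8-H6 forms, N6-H6 breaks, C3-C8 breaks and C3-N6 rises to a triple bond. So two bonds break, one forms, and one molecule becomes two: C3 and N6 leave in `C[C:3]#[N:6]`, and C8 with H6 leaves in `[CH2:8]=CC#N`. The reacting atoms H6, N6, C3 and C8 form a ring of four atoms at the transition state.

What would one expect from these structures alone? The forecaster judged a four-centre hydrogen transfer tied to carbon-carbon cleavage to be poorly aligned, and it expected a barrier typical of unassisted four-centre fragmentations. The forecaster expected C3-C8 to stretch before N6-H6 gives way, since the nitrile forming at C3 and the cyanovinyl fragment at C8 could both accept the separating charge. The transition state should then be late, with C3-C8 largely broken and H6 in flight. The path should run in two stages, the stretch of C3-C8 and then the hydrogen jump.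

Now we walk the path. Before any energy goes on the board, a convention: unless something else is named, an energy here is an electronic energy at B3LYP-D3(BJ)/def2-SVP in the gas phase, and a barrier is counted from the minimum at the reactant end of the path. One more for the bonds: the bond orders are of Wiberg's kind, in the IAO basis.

We keep our eyes on C3-C8 and start there: at 29% of the stretch of the path in which the bonds change the electronic energy at B3LYP-D3(BJ)/def2-SVP in the gas phase is 37.1 kcal/mol above the minimum at the reactant end of the path, with C8-H6 at 2.47 Å (bond order 0.01), N6-H6 at 1.02 Å (0.89), C3-C8 at 1.95 Å (0.82).

Where does the transition state lie? The transition state comes at 78% of the stretch of the path in which the bonds change. The blind forecast that the transition state would be late does not hold: the three forming and breaking bonds have made 54% of their change in bond order at the transition state, on average: by that measure (under 40% early, over 60% late) it is central; where it lies on the way, in per cent of the stretch, is another measure.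

How high is that saddle point? The calculation gives a 97.9 kcal/mol barrier in electronic energy above the minimum at the reactant end of the path at ωB97M-V/def2-TZVP//B3LYP-D3(BJ)/def2-SVP in the gas phase. Along the path itself we have a 98.6 kcal/mol barrier in electronic energy above the minimum at the reactant end of the path at B3LYP-D3(BJ)/def2-SVP in the gas phase. The blind forecast of 58.0 kcal/mol for the barrier in electronic energy above the minimum at the reactant end of the path at B3LYP-D3(BJ)/def2-SVP in the gas phase lies 40.6 kcal/mol under the calculated value.

Do the bonds change together or one after the other? The blind forecast that C3-C8 would change before N6-H6 along the path has the numbers leaning in its favour: they put C3-C8 ahead, though not by enough on every measure for a firm call. Bond by bond, C3-C8 reaches half of its change at 68% of the stretch of the path in which the bonds change, N6-H6 reaches half of its change at 75% of that stretch, and C8-H6 reaches half of its change at 85% of that stretch.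

As for the shape of the whole path, the blind forecast that the path would run in two stages does not hold: the path runs in one stage.

Now H6 is the atom to watch, with C8 on one side and N6 on the other: at 99% of the stretch of the path in which the bonds change the electronic energy at B3LYP-D3(BJ)/def2-SVP in the gas phase is 55.3 kcal/mol above the minimum at the reactant end of the path, with C8-H6 at 1.12 Å (bond order 0.80), N6-H6 at 1.72 Å (0.02), C3-C8 at 2.26 Å (0.04). At 99% of that stretch the path is not yet at its end: the energy there lies 51.5 kcal/mol above the minimum at the product end of the path. Finally we have a reaction energy in electronic energy between the minima at the two ends of the path at B3LYP-D3(BJ)/def2-SVP in the gas phase that comes to 3.8 kcal/mol.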